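`C/[CH:7]=[S+:4]/[O-:5].CC(C)(C)[C:3]#[CH:8]`

The ring of atoms in which the bonds change has five members: C7, S4 and O5 from one molecule, C3 and C8 from the other. One molecule is the sulfine `C/[CH:7]=[S+:4]/[O-:5]`, a three-atom chain in which C7 is double-bonded to S4 and S4 carries O5. As drawn, S4 bears a positive formal charge and O5 a negative one. C7 holds one hydrogen and one methyl group, and the methyl group stands trans to O5 across the C7-S4 double bond. The other molecule is the terminal alkyne `CC(C)(C)[C:3]#[CH:8]`, whose triple bond links C3 to C8. C3 carries a tert-butyl group, a quaternary carbon with three methyl groups, and C8 carries one hydrogen. The whole change is drawn as `C/[CH:7]=[S+:4]/[O-:5].CC(C)(C)[C:3]#[CH:8]>>CC(C)(C)[C:3]1=[CH:8][O:5][S:4][C@@H:7]1C`. Two bonds form, C7-C3 between the carbon end of the dipole and the substituted alkyne carbon, and O5-C8 between the oxygen end of the dipole and the terminal alkyne carbon. In the same step C7-S4 drops to a single bond and C3-C8 drops to a double bond. The product is `C[C@H:7]1[S:4][O:5][CH:8]=[C:3]1C(C)(C)C`, a neutral five-membered ring that runs from C3 through C8, O5, S4 and C7 and closes on C3. Its one carbon-carbon double bond lies between C3 and C8. The hydrogen on C8 stays in place, and C8 is now bonded to O5. C7 keeps its hydrogen and its methyl group and is now a stereocentre between S4 and C3. The tert-butyl group on C3 and the methyl group on C7 thus stand on adjacent ring carbons.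
This reaction's class has a card, which rests on 49 reactions of our own computing; each is, as drawn, a 1,3-dipolar cycloaddition of a sulfine (a thiocarbonyl oxide) to an alkyne, and has a path that joins its two ends; all of them are computed here along the path that bonds the substituted carbon of the alkyne to the carbon end of the dipole, and vary in the group trans to the oxygen on the thiocarbonyl S-oxide's hydrogen-bearing carbon and in the group on the triple bond. A barrier counts from the separated molecules; all energies are electronic, at ωB97M-V/def2-TZVP//B3LYP-D3(BJ)/def2-SVP in the gas phase. Eight of ten barriers of the card lie between 14.8 kcal/mol and 23.4 kcal/mol; the median is 16.8 kcal/mol. As an estimate for a member left out, the median of the others has a mean absolute error of 2.6 kcal/mol; for 53% of the members it lies within two kcal/mol. This reaction's own estimate, made without it, is 16.8 kcal/mol. The calculation gives a barrier of 25.9 kcal/mol. Against the card's middle eight tenths this barrier lies over the span's upper end. The estimate missed by 9.1 kcal/mol, too low; that is larger than the card's mean error of 2.6 kcal/mol. At the saddle point, for C7-C3 eight of ten of the card's reactions have 2.29 Å to 2.43 Å, the card estimates 2.35 Å, and the calculation gives 2.38 Å; for O5-C8 eight of ten of the card's reactions have 1.92 Å to 2.09 Å, the card estimates 2.02 Å, and the calculation gives 2.03 Å. As judged by how far its bonds have changed, the saddle point is early.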